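In the nitrone `C/[CH:9]=[N+:8](/C)[O-:1]` a methyl group sits on C9 and another methyl group on N8, right next door, and in the aldehyde `FC(F)(F)[CH:3]=[O:7]` a trifluoromethyl group sits on C3. Each of the two carbons, C9 and C3, also carries one hydrogen. In the nitrone C9 is double-bonded to N8, N8 bears the formal plus charge, and O1 hangs off N8 with the formal minus charge. In the aldehyde C3 is double-bonded to O7. That makes a three-atom unit running C9, N8, O1 on one side and a two-atom unit, C3 and O7, on the other.

The product is `C[C@H:9]1[N:8](C)[O:1][C@@H:3](C(F)(F)F)[O:7]1`. I read it by walking round the ring: C9, N8, O1, C3, O7 and back to C9. That is five atoms: two carbons, two oxygens and one nitrogen. The ends of the three-atom unit have each picked up one end of the aldehyde: O1 is now bonded to C3, and C9 is now bonded to O7. Each oxygen has gone to the carbon of the other molecule. N8 stays bonded to C9 and to O1 and keeps its methyl group, and the trifluoromethyl group stays on C3. The product has no formal charges, and C9 and C3 are now both stereocentres, each drawn with a set configuration. All of this is one step, with one pass to cross. How high is that pass?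

Each number in a solvent rests on single points at the gas-phase geometries, in electronic energy at B3LYP-D3(BJ)/def2-SVP, and is set against the gas phase; the barrier is counted from the complex of the two partners; up to 0.5 kcal/mol counts as about the same. The transition state of this step has the exo shape. For this step the calculation gives a barrier of 9.8 kcal/mol in the gas phase. Acetonitrile lowers the barrier by 0.2 kcal/mol in the conductor-like model and lowers it by 0.4 kcal/mol in SMD: both count as about the same as in the gas phase. Toluene lowers the barrier by 0.1 kcal/mol in the conductor-like model and leaves it unchanged to the tenth of a kcal/mol in SMD: both count as about the same as in the gas phase. Between the two solvents in the conductor-like model the barrier differs by 0.1 kcal/mol, which counts as about the same. The charges are IAO charges. The labelled atoms are O1, N8 and C9 of the nitrone and C3 and O7 of the aldehyde; at them C9-O7 and O1-C3 form as new bonds, and C9-N8 and O7-C3 each drop to a single bond. The labelled atoms bear about as much charge, whatever its sign, at the transition state as at the reactant end of the path. Take 100 steps computed alike whose labelled atoms bear about as much charge, signs aside, at the transition state: acetonitrile in the conductor-like model lowers the barrier in 46 of them, leaves it about the same in 36 and raises it in 18; this step is among the 36 with about the same barrier; in SMD acetonitrile leaves this step's barrier about the same.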